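Which groups sit on or next to the reacting atoms in `COC[C@H:3]1[CH:9]=[CH:7][CH2:1][S:5]1(=O)=O>>COC/[CH:3]=[CH:9]\[CH:7]=[CH2:1].O=[S:5]=O`? C3 carries a methoxymethyl group and one hydrogen, and it is bonded to S5 and C9 in the ring. C1 is a methylene carbon bonded to S5 and C7. S5 bears two oxygens, each drawn with a double bond. C9 and C7 bear one hydrogen each and are joined by the double bond of the ring.

As drawn, from left to right, this step is a cheletropic loss of sulfur dioxide from a 3-sulfolene to a diene.

What is each molecule? The reactant is a five-membered cyclic sulfone. The product side holds two separate molecules: an open-chain diene with the methoxymethyl group on one terminal carbon, and sulfur dioxide.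

Which bonds are gone? C3-S5 and C1-S5 break, and S5 leaves the carbon chain with both its oxygens.

Which bonds are new? Two atoms that stand apart in the reactant never become bonded here: the new double bonds lie between atoms already joined. C3-C9 rises to a double bond, drawn cis, with the methoxymethyl group and C7 on the same side. C7-C1 rises to a double bond, and C9-C7 drops to a single bond.

What becomes of the stereocentre? C3 is the stereocentre of the reactant and an alkene carbon of the diene.

Only the level of the energy changes: the geometries are those of B3LYP-D3(BJ)/def2-SVP; all energies are electronic energies in the gas phase; each reaction energy is taken between the separate, relaxed molecules of the two sides. The reaction energy of this step is 1.7 kcal/mol at B3LYP/def2-SVP, 10.4 kcal/mol at B3LYP-D3(BJ)/def2-SVP, a shift of +8.7 kcal/mol. For this class (493 counted steps), shifts run from +6.3 kcal/mol to +10.1 kcal/mol in eight cases of ten, with a median of +7.6 kcal/mol; this step is among those counted and lies inside that span. For a further step of this class, the estimate of the reaction energy at B3LYP-D3(BJ)/def2-SVP is the value at B3LYP/def2-SVP plus 7.6 kcal/mol, with a margin of 2.5 kcal/mol, that span's farthest reach from its median; the margin tells how well the one level can stand in for the other in this class, not how accurate either is. This step by the rule: 1.7 kcal/mol plus 7.6 kcal/mol comes to 9.3 kcal/mol; the value computed at B3LYP-D3(BJ)/def2-SVP is 10.4 kcal/mol; 1.1 kcal/mol apart, inside the margin. This step's reaction energy is better taken from ωB97M-V/def2-TZVP, which on the same geometries gives +19.0 kcal/mol.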